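Bonds to make and break in `c1coc([C:8]2=[CH:2][C@@H:6]3O[C@H:5]2[CH:7]=[CH:4]3)c1>>o1[cH:5][cH:7][cH:4][cH:6]1.c1coc([C:8]#[CH:2])c1`: none made, C5-C8 and C6-C2 broken. As drawn, from left to right, this step is a retro-Diels-Alder loss of an alkyne from a 7-oxanorbornadiene to a furan.

Reading the reactant `[CH:4]1=[CH:7][C@@H:5]2O[C@H:6]1[CH:2]=[C:8]2c1ccco1` for these notes: it is a bicycle with C5 and C6 as bridgeheads, each bearing one hydrogen. Three bridges link those two atoms. One is the single oxygen. One is the pair C7 and C4, joined by a double bond, each with one hydrogen. The third is the pair C8 and C2, also joined by a double bond, with C8 bonded to C5 and C2 bonded to C6. The six carbons C5, C8, C2, C6, C4 and C7 make up a six-membered ring, and the oxygen link divides the skeleton into two five-membered rings that share it.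

The two alkene bridges differ in what they carry. C2 has one hydrogen. C8 has none and bears a furyl group instead, attached through the furan carbon next to that ring's oxygen. None of the furyl ring's own bonds is among those that change.

Beyond the two breaking bonds, the rest is bond order. C2-C8 rises to a triple bond. C7-C4 drops to a single bond, while C5-C7 and C4-C6 each rise to a double bond. The oxygen keeps its bonds to C5 and C6, and these two carbons end up as its neighbours in a new unsubstituted furan ring. The new alkyne has its hydrogen on C2 and the furyl group on C8.

Geometries from B3LYP-D3(BJ)/def2-SVP; on them electronic energies in the gas phase, barriers from the reactant at its lowest located minimum. From M06-2X/def2-TZVP to ωB97M-V/def2-TZVP this step's barrier goes from 37.6 kcal/mol to 41.3 kcal/mol: by +3.7 kcal/mol. Eight of ten of the 153 steps of its class computed alike show a move between +3.4 kcal/mol and +4.3 kcal/mol, with a median of +3.8 kcal/mol: this step lies inside that span. In eight of ten or more of these steps the class's median, added to the barrier at M06-2X/def2-TZVP, gave the barrier at ωB97M-V/def2-TZVP to within 0.5 kcal/mol: on a next step of the class computed alike allow for that much. This step's own sum, 41.4 kcal/mol, misses its barrier at ωB97M-V/def2-TZVP by 0.1 kcal/mol: within the allowance.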